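The bonds to be made and broken can be read straight off the drawing: `C[C:4]#[N+:7][CH2-:9].C[C:1]#[C:2]c1ccoc1>>C[C:4]1=[N:7][CH2:9][C:1](C)=[C:2]1c1ccoc1`. As drawn, from left to right, this step is a 1,3-dipolar cycloaddition of a nitrile ylide to an alkyne. Two bonds have to be made, C4-C2 and C9-C1, and none has to be broken outright. The ylide `C[C:4]#[N+:7][CH2-:9]` has a methyl group on C4 and a triple bond from C4 to N7. N7 bears the formal positive charge, and C9 is a methylene end with the formal negative charge. The alkyne `C[C:1]#[C:2]c1ccoc1` has its triple bond between C2 and C1, with a methyl group on C1. C2 carries a furan ring, attached through a ring carbon that is not next to the oxygen. In the product `C[C:4]1=[N:7][CH2:9][C:1](C)=[C:2]1c1ccoc1` a new five-membered ring holds N7 and four carbons and has no formal charges, with a double bond from C4 to N7 and C2-C1 drawn as a double bond. Geometries from B3LYP-D3(BJ)/def2-SVP; on them electronic energies in the gas phase, barriers from the separated molecules. At B3LYP/def2-SVP this step's barrier is 15.4 kcal/mol, at B3LYP-D3(BJ)/def2-SVP 7.9 kcal/mol: a move by -7.5 kcal/mol. That move has a median of -6.3 kcal/mol in its class (143 steps computed alike) and runs from -9.1 kcal/mol to -5.2 kcal/mol in eight of ten: this step lies inside that span. For a next step of this class computed alike, add the class's median to its barrier at B3LYP/def2-SVP and allow 2.8 kcal/mol either way for the barrier at B3LYP-D3(BJ)/def2-SVP: the sum lay that near in eight of ten or more of the steps counted. With nothing added this step's barriers at B3LYP/def2-SVP and at B3LYP-D3(BJ)/def2-SVP lie 7.5 kcal/mol apart; once the median is added the distance is 1.2 kcal/mol (the sum: 9.1 kcal/mol): within the allowance. The 143 steps counted include this step.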